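The bonds that have to be made and broken can be read by their atom labels from the reaction as drawn, `O=[c:4]1[o:1][n:2][c:3](-[c:5]2ccccc2Cl)[o:8]1>>O=[C:4]=[O:1].Clc1cccc[c:5]1[N:2]=[C:3]=[O:8]`. The step drawn here, read from left to right, is a loss of carbon dioxide from a dioxazolone to an isocyanate (the Lossen type). The new bond is C5-N2, and C5-C3, N2-O1 and C4-O8 break. The reactant `O=[c:4]1[o:1][n:2][c:3](-[c:5]2ccccc2Cl)[o:8]1` is a five-membered ring of two carbons, two oxygens and one nitrogen, bearing an exocyclic carbonyl oxygen on one carbon and a chlorophenyl group on the other. The carbonyl carbon is C4, bonded in the ring to O1 and O8. C3 carries the chlorophenyl group through C5, and the chlorine stands on the benzene ring carbon next to C5. N2 lies between O1 and C3 and bears no substituent in the reactant. The two products are carbon dioxide `O=[C:4]=[O:1]`, built from C4, O1 and the exocyclic oxygen, and the isocyanate `[O:8]=[C:3]=[N:2][c:5]1ccccc1Cl`, built from the chlorophenyl group, N2, C3 and O8. In carbon dioxide, O1-C4 rises to a double bond. In the isocyanate, C3-O8 rises to a double bond, O8 is terminal, and the chlorophenyl group stands on N2 through C5. C3 holds no carbon substituent on the product side. The class is one in which one molecule becomes two; both reaction energies are differences between the separate, relaxed molecules of the two sides, product side less reactant side; a single level serves throughout, B3LYP-D3(BJ)/def2-SVP in the gas phase, for geometries and harmonic frequencies too. For this step the calculation gives a reaction energy of -46.0 kcal/mol in electronic energy and of -48.5 kcal/mol with zero-point energy: its correction is -2.5 kcal/mol. Splitting one molecule into two turns some vibrations into free motion; each vibration holds zero-point energy even at absolute zero, and the product side carries less of that energy. Class aside, over 8,144 computed steps in which one molecule becomes two, none larger than 24 non-hydrogen atoms, -3.8 kcal/mol is the median correction, and from -5.0 kcal/mol to -2.4 kcal/mol lie four in five; for a step whose class is not counted, that gives: electronic reaction energy less 3.8 kcal/mol, margin 1.4 kcal/mol. Counting this class alone, 256 steps give a median correction of -2.6 kcal/mol, four in five between -2.8 kcal/mol and -2.5 kcal/mol; this step lies at the upper end of that range. Knowing the class sharpens the estimate: take 2.6 kcal/mol off the electronic reaction energy of a further step to reach the one with zero-point energy, margin 0.2 kcal/mol, as far as that range reaches from the median; neither margin says how accurate a reaction energy is at this level: each measures the spread of the correction. Worked on this step, the rule by the count of molecules gives -49.8 kcal/mol; computed: -48.5 kcal/mol; 1.3 kcal/mol apart, inside the count's margin of 1.4 kcal/mol. The class's rule yields -46.0 kcal/mol less 2.6 kcal/mol, that is -48.6 kcal/mol, and leaves 0.1 kcal/mol to the computed -48.5 kcal/mol: inside the class's margin of 0.2 kcal/mol; here the class's rule comes nearer.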